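Which bonds have to be made and broken in `CC[N:7]=[N+:8]=[N-:3].COC(=O)[C:9]#[N:6]>>CC[n:7]1[n:8][n:3][n:6][c:9]1C(=O)OC`, and what barrier do two calculations on one set of geometries give for this step?

As drawn, from left to right, this step is a 1,3-dipolar cycloaddition of an organic azide to a cyano group.

N7-C9 and N3-N6 have to be made, and no bond has to be broken. N7 is the atom of the azide `CC[N:7]=[N+:8]=[N-:3]` that bears the ethyl group. The azide chain runs from N7 through N8, which carries the formal positive charge, to the terminal N3, which carries the formal negative charge. In `COC(=O)[C:9]#[N:6]`, C9 is the carbon of the cyano group and bears the methyl ester group, while N6 is the terminal nitrogen of the cyano group and carries no substituent. C9-N6 is drawn as a triple bond in the cyano group and N8-N3 as a double bond in the azide; both end up as bonds of the new ring. The product `CC[n:7]1[n:8][n:3][n:6][c:9]1C(=O)OC` has a five-membered tetrazole ring of four nitrogens and one carbon, in which N7 bears the ethyl group and the adjacent C9 bears the ester group.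

Counted from the separated molecules: electronic energies, gas phase, geometries from B3LYP-D3(BJ)/def2-SVP throughout.

+5.1 kcal/mol: by so much this step's barrier moves from B3LYP-D3(BJ)/def2-SVP, 13.9 kcal/mol, to B3LYP-D3(BJ)/def2-TZVP, 19.0 kcal/mol.

The median move among 31 steps of its class computed alike is +5.4 kcal/mol; eight of ten moves range from +4.5 kcal/mol to +7.5 kcal/mol: this step lies inside that span.

Take the barrier at B3LYP-D3(BJ)/def2-SVP of a next step computed alike and add the median of its class; the barrier at B3LYP-D3(BJ)/def2-TZVP should lie within 2.1 kcal/mol of that: eight of ten or more of the counted steps lay inside.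

Before anything is added, this step's two barriers stand 5.1 kcal/mol apart; the sum comes to 19.3 kcal/mol with the median, 0.3 kcal/mol away: within the allowance.

This step is one of the 31 steps counted.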